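`Br[C:4]#[N+:8][O-:1].CS[CH:7]=[CH2:5]>>CS[C@H:7]1[C:4](Br)=[N:8][O:1][CH2:5]1`

`Br[C:4]#[N+:8][O-:1].Clc1ccc([CH:7]=[CH2:5])cc1>>Clc1ccc([C@@H:7]2[C:4](Br)=[N:8][O:1][CH2:5]2)cc1`

Taken from left to right as drawn, the one reaction is a 1,3-dipolar cycloaddition of a nitrile oxide to an alkene and so is the other.

The same nitrile oxide stands on the left-hand side of both the methylthio member and the 4-chlorophenyl member: bromine sits on C4, C4 is triply bonded to N8, and N8 is bonded to O1, with a formal positive charge on N8 and a formal negative charge on O1. Its partner in each member is an alkene with the double bond C7-C5, in which C5 is a methylene end and C7 bears one hydrogen and the varied group. The right-hand side of each member is one molecule, a five-membered ring of C4, N8, O1, C5 and C7, with bromine still on C4. This ring has two bonds that the left-hand side lacks: C4-C7 and O1-C5. C4-N8, triple on the left, is double on the right, C7-C5 drops to a single bond, and the formal charges are gone. The changed group is methylthio, joined through sulfur, in the methylthio member, and 4-chlorophenyl, joined through a ring carbon, in the 4-chlorophenyl member. On each side it stands directly on C7, an atom whose bonds change: on the left at the double bond, on the right at a ring atom bonded to C4 and C5.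

The structures of reactants and products were optimised once, at B3LYP-D3(BJ)/def2-SVP, and both levels use them; both reaction energies are defined alike: the difference between the separate, relaxed molecules of the two sides, with the left-hand side subtracted; a difference of 1.0 kcal/mol or less is too close to call; above that, the lower reaction energy is the more negative or less positive one; the four reaction energies are electronic energies, computed for the gas phase.

At B3LYP-D3(BJ)/def2-SVP the reaction energy of the methylthio member is -49.1 kcal/mol and that of the 4-chlorophenyl member -47.8 kcal/mol; the methylthio member's reaction energy is the lower of the two, by 1.3 kcal/mol.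

At ωB97M-V/def2-TZVP the methylthio member shows a reaction energy of -55.5 kcal/mol, the 4-chlorophenyl member one of -55.6 kcal/mol; neither is named as the lower, since 0.1 kcal/mol is too close to call.

The difference, the 4-chlorophenyl member's reaction energy less the methylthio member's, is itself a reaction energy: that of a formal exchange, the 4-chlorophenyl member's reaction run forwards and the methylthio member's run backwards.

Putting ωB97M-V/def2-TZVP in place of B3LYP-D3(BJ)/def2-SVP shifts the methylthio member's reaction energy by -6.4 kcal/mol and the 4-chlorophenyl member's by -7.8 kcal/mol; the difference between the two changes by 1.4 kcal/mol, from +1.3 kcal/mol to -0.1 kcal/mol.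

The count for this class covers 865 pairs built from 961 reactions: signs aside, the median is 7.1 kcal/mol for a reaction energy's shift and 0.5 kcal/mol for a difference's change, and 1.1 kcal/mol bounds the change in eight pairs out of ten; 624 pairs can be ranked at B3LYP-D3(BJ)/def2-SVP, and at ωB97M-V/def2-TZVP the ranking is unchanged in 542, reversed in none and lost, as too close, in 82; this pair is part of that count.

If a further pair from the class is to be judged, take the difference at ωB97M-V/def2-TZVP to be its value at B3LYP-D3(BJ)/def2-SVP: within 1.1 kcal/mol of that value eight times out of ten; the ranking is kept in 542 of 624 ranked pairs; the 0.5 kcal/mol of a difference compares with 7.1 kcal/mol for a reaction energy on its own: at least double; what is measured is the change of level, not the error of either level.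

Carried over unchanged, this pair's difference would be off by 1.4 kcal/mol, outside the 1.1 kcal/mol allowed; and a ranking is possible at B3LYP-D3(BJ)/def2-SVP (the methylthio member lower) but not at ωB97M-V/def2-TZVP.

How often such an estimate holds was counted on some computed cases of the class; for further cases it may hold less often.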